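`Fc1ccc([C:2]#[N+:3][O-:8])cc1.CC[C:1]#[CH:5]>>CC[c:1]1[c:2](-c2ccc(F)cc2)[n:3][o:8][cH:5]1`

`Fc1ccc([C:2]#[N+:3][O-:8])cc1.FC(F)(F)[C:1]#[CH:5]>>Fc1ccc(-[c:2]2[n:3][o:8][cH:5][c:1]2C(F)(F)F)cc1`

The two reactions shown share their class: either one, taken from left to right as drawn, is a 1,3-dipolar cycloaddition of a nitrile oxide to an alkyne.

The ethyl member carries an ethyl group on C1 and the trifluoromethyl member a trifluoromethyl group on C1; that is the single change between the two drawings. The left-hand side of each reaction holds two separate molecules. One is the same nitrile oxide in both members: a fluorophenyl group stands on C2, C2 is triple-bonded to N3, and N3 is bonded to O8, with a formal positive charge on N3 and a formal negative charge on O8. The other is a terminal alkyne, with C1 triple-bonded to C5 and a hydrogen on C5. The right-hand side of each reaction holds one neutral molecule, built on a five-membered ring that runs C1, C2, N3, O8, C5 and back to C1. The new bonds on that side are C2-C1 and O8-C5, and they are the same two in both members. The triple bonds C2-N3 and C1-C5 are gone, though each pair of atoms stays bonded within the ring, and the formal charges on N3 and O8 are gone too. On the left-hand side the changed group is attached directly to C1, an atom of the alkyne triple bond. On the right-hand side it stands on the same atom, now a ring carbon bonded to C2 and C5, so on both sides it sits on an atom whose bonds change.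

Structures are not part of the comparison: reactants and products are the gas-phase ones in both media; right-hand side less left-hand side, taken between the separate, relaxed molecules of the two sides: that is either member's reaction energy; lower means more negative or less positive, and a lower member is named only where the two differ by more than 1.0 kcal/mol; the reaction energies compared are electronic ones, from the single level B3LYP-D3(BJ)/def2-SVP.

The ethyl member has a reaction energy of -78.5 kcal/mol in the gas phase, the trifluoromethyl member one of -86.0 kcal/mol; the difference comes to 7.5 kcal/mol, and the lower value belongs to the trifluoromethyl member.

In a conductor-like polarizable continuum model of acetonitrile the ethyl member shows a reaction energy of -76.9 kcal/mol, the trifluoromethyl member one of -83.8 kcal/mol: the trifluoromethyl member is lower in reaction energy by 6.9 kcal/mol.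

Subtracting the ethyl member's reaction energy from the trifluoromethyl member's gives the energy of a formal exchange: the trifluoromethyl member's reaction forwards, the ethyl member's backwards.

The step from the gas phase to the conductor-like model of acetonitrile changes the reaction energy of the ethyl member by +1.6 kcal/mol and that of the trifluoromethyl member by +2.2 kcal/mol; the difference was -7.5 kcal/mol and becomes -6.9 kcal/mol: a change of 0.6 kcal/mol.

Within the class (245 counted pairs from 172 reactions), a pair's difference changes by a median of 0.4 kcal/mol, against 2.1 kcal/mol for a reaction energy alone, both as sizes; in eight pairs out of ten the change is 0.9 kcal/mol or less; a lower member can be named in the gas phase in 156 pairs: in the conductor-like model of acetonitrile the same member is lower in 139, the other in none, and the call is too close in 17; this pair was itself counted for the class.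

Looking ahead to the next pair of this class, no correction is applied: the difference in the gas phase is taken over in the conductor-like model of acetonitrile, and eight times out of ten that misses by 0.9 kcal/mol or less; of the 156 ranked pairs the ranking survives in 139; for a single reaction energy the median shift is 2.1 kcal/mol: at least twice a difference's 0.4 kcal/mol; the counts compare one setting with the other and give no verdict on the continuum model.

The rule, applied to this pair, misses by 0.6 kcal/mol, within the 0.9 kcal/mol allowed; the trifluoromethyl member stays the lower member, in the gas phase and in the conductor-like model of acetonitrile.

How often such an estimate holds was counted on some computed cases of the class; for further cases it may hold less often.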